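A: How high is the barrier of this step, and how far does that number differ from one level of theory to another?

B: Let us begin with the bonds, and keep the drawing in view: `CC(C)c1cccc[c:7]1[O:1][C:2](C)=[S:6]>>CC(C)c1cccc[c:7]1[S:6][C:2](C)=[O:1]`. The new bond is C7-S6, and the bond that breaks is C7-O1. In the reactant, the ring carbon C7 is bonded to O1, and S6 is double-bonded to C2. In the product, C7 is bonded to S6, and O1 is double-bonded to C2. C2 keeps its methyl group and stays bonded to both O1 and S6, so O1-C2 rises to a double bond and C2-S6 drops to a single bond. The isopropyl group on the ring carbon next to C7 is drawn alike on both sides.

As drawn, from left to right, this step is a 1,3 shift of an aryl group from oxygen to sulfur in O-aryl thiono compounds.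

The saddle point and the minima on both sides were optimised at B3LYP-D3(BJ)/def2-SVP in the gas phase. Each other level here is a single point on those same structures: the energy is evaluated anew while the atoms stay where they are. Your question now has three parts. How high is the saddle point at the geometry's own level? What do the single points give? How far does each of them stand from that first value?

The setting, unless another is named: electronic energy, B3LYP-D3(BJ)/def2-SVP, the gas phase, with a barrier measured from the reactant at its lowest located minimum.

The calculation arrives at a barrier of 41.6 kcal/mol above the reactant at its lowest located minimum, in electronic energy at B3LYP-D3(BJ)/def2-SVP in the gas phase. A single point with another basis set gives a barrier of 41.3 kcal/mol above the reactant at its lowest located minimum, in electronic energy at B3LYP-D3(BJ)/6-31G(d)//B3LYP-D3(BJ)/def2-SVP in the gas phase. The next single point leaves out the dispersion term and returns a barrier of 41.8 kcal/mol above the reactant at its lowest located minimum, in electronic energy at B3LYP/6-31G(d)//B3LYP-D3(BJ)/def2-SVP in the gas phase.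

What about the other end of the path, the product measured against the reactant? Here the optimised minima have a -10.5 kcal/mol reaction energy between the reactant and the product, each at its lowest located minimum, in electronic energy at B3LYP-D3(BJ)/def2-SVP in the gas phase. The single point with the other basis set yields a -9.6 kcal/mol reaction energy between the reactant and the product, each at its lowest located minimum, in electronic energy at B3LYP-D3(BJ)/6-31G(d)//B3LYP-D3(BJ)/def2-SVP in the gas phase. The remaining single point yields a -9.0 kcal/mol reaction energy between the reactant and the product, each at its lowest located minimum, in electronic energy at B3LYP/6-31G(d)//B3LYP-D3(BJ)/def2-SVP in the gas phase.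

Now back to the barrier, for the last part of your question, with the levels in the same order. In electronic energy in the gas phase, the change from B3LYP-D3(BJ)/def2-SVP to B3LYP-D3(BJ)/6-31G(d)//B3LYP-D3(BJ)/def2-SVP moves the barrier, counted from the reactant at its lowest located minimum, by 0.3 kcal/mol: the two values count as about the same. For the remaining single point, in electronic energy in the gas phase, the change from B3LYP-D3(BJ)/def2-SVP to B3LYP/6-31G(d)//B3LYP-D3(BJ)/def2-SVP moves the barrier, counted from the reactant at its lowest located minimum, by 0.2 kcal/mol: the two values count as about the same.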